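Bonds to track in `CCc1cccc([C:7]2=[CH:8][C:3](=[O:1])[C:2](=[O:10])[O:6]2)c1>>CCc1cccc([C:7]([CH:8]=[C:3]=[O:1])=[O:6])c1.[C-:2]#[O+:10]`: O6-C2 breaks, C2-C3 breaks, and no bond forms between atoms that stand apart in the reactant. As drawn, from left to right, this step is a loss of carbon monoxide from a furan-2,3-dione to an alpha-oxoketene.

Notes on the reactant, going round the ring. It is a five-membered ring of O6, C2, C3, C8 and C7, with O6 as the one ring oxygen. O6 is joined to C2 and C7. C2 is a carbonyl carbon with O10 double-bonded to it, and it stands between O6 and C3, the lactone carbon of the ring. C3 is a ketone carbon bearing O1, with C2 and C8 as its other neighbours: two carbonyl carbons side by side. C8 carries one hydrogen and is double-bonded to C7. C7 bears O6 and the one real substituent on the ring, a phenyl ring with an ethyl group meta to the point of attachment. That aryl group and its ethyl group have no bond on the list of changes.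

Now the changes, one at a time. Once O6-C2 and C2-C3 are broken, C2 leaves the ring with O10 as its only partner. C2-O10 goes from the drawn double bond to a triple bond, and that pair is the carbon monoxide. O6-C7 rises to a double bond. C8-C7 drops to a single bond. C3-C8 rises to a double bond.

The ring is gone in the open-chain product: C7 is now a ketone carbon bearing O6 and the aryl group, and C3 is the ketene carbon, double-bonded to C8 and to O1.

Counted from the reactant at its lowest located minimum: electronic energies, gas phase, geometries from B3LYP-D3(BJ)/def2-SVP throughout. From B3LYP-D3(BJ)/def2-SVP to B3LYP-D3(BJ)/def2-TZVP this step's barrier goes from 28.7 kcal/mol to 25.7 kcal/mol: by -3.0 kcal/mol. That move has a median of -3.4 kcal/mol in its class (219 steps computed alike) and runs from -4.3 kcal/mol to -2.9 kcal/mol in eight of ten: this step lies inside that span. In eight of ten or more of these steps the class's median, added to the barrier at B3LYP-D3(BJ)/def2-SVP, gave the barrier at B3LYP-D3(BJ)/def2-TZVP to within 0.9 kcal/mol: on a next step of the class computed alike allow for that much. This step's own sum, 25.3 kcal/mol, misses its barrier at B3LYP-D3(BJ)/def2-TZVP by 0.4 kcal/mol: within the allowance.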